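`C=[CH:7][C:4](C)(OC[CH:8]=[O:3])[OH:9]`

The bonds to be made and broken all lie among the named atoms C4, C7, C8, O3, O9 and H9 of `C=[CH:7][C:4](C)(OC[CH:8]=[O:3])[OH:9]>>C=[CH:7][CH:8](CO[C:4](C)=[O:9])[OH:3]`. What changes in this step is this: a carbon-carbon bond forms, a hydrogen-oxygen bond forms, a carbon-carbon bond breaks, a hydrogen-oxygen bond breaks, a carbon-oxygen single bond becomes a double bond and a carbon-oxygen double bond becomes a single bond; the class of this step holds steps that start from one molecule, taken from two public data sets and computed anew, that share one pattern of such changes with it. Of a structure only the changing bonds, and which of them have an atom in common, decide on membership; 10 non-hydrogen atoms is the largest member's size.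

The reactant is one open-chain molecule, a hemiketal. Its hemiketal carbon C4 carries four groups: a methyl group, the hydroxyl oxygen O9 with its hydrogen H9, the vinyl group through C7, and an ether oxygen. That ether oxygen leads through one methylene carbon to the aldehyde carbon C8, which is double-bonded to O3. C7 is the inner carbon of the vinyl group, and the methylene end beyond it carries no label. The vinyl group parts from C4 as C4-C7 breaks, and it is attached to C8 as C8-C7 forms. H9 passes from O9 to O3: O9-H9 breaks and O3-H9 forms. C4-O9 rises to a double bond, and C8-O3 drops to a single bond. At the saddle point the reacting atoms C4, C7, C8, O3, H9 and O9 form a ring of six atoms. The product is an acetate ester with a new secondary alcohol: C4 is now a carbonyl carbon bearing O9, and C8 bears the vinyl group and the hydroxyl group O3-H9.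

Geometries from B3LYP-D3(BJ)/def2-SVP; on them electronic energies in the gas phase, barriers from the minimum at the reactant end of the path. This step's barrier reads 46.4 kcal/mol at M06-2X/def2-TZVP and 47.3 kcal/mol at ωB97M-V/def2-TZVP, a move by +0.9 kcal/mol. For that change the class's median is +0.4 kcal/mol over 178 steps computed alike; eight of ten lie between -0.5 kcal/mol and +2.2 kcal/mol; this step lies inside that span. The class's median move is small, +0.4 kcal/mol, so it is the allowance that counts; take the barrier at M06-2X/def2-TZVP of a next step computed alike and add the median of its class; the barrier at ωB97M-V/def2-TZVP should lie within 1.8 kcal/mol of that: of the steps counted, eight of ten or more bear that out. Left as it stands, this step's 46.4 kcal/mol at M06-2X/def2-TZVP lies 0.9 kcal/mol from its barrier at ωB97M-V/def2-TZVP; once the median is added the distance is 0.5 kcal/mol (the sum: 46.8 kcal/mol): within the allowance. The 178 steps counted include this step.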